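What has to change in `O=[S:1]1(=O)[CH2:2][CH:10]=[CH:8][CH:3]=[C:5](Cc2ccccc2)[CH2:7]1>>O=[S:1]=O.c1ccc(C[C:5](/[CH:3]=[CH:8]\[CH:10]=[CH2:2])=[CH2:7])cc1`, and how high is the barrier of this step?

Two bonds have to break, C2-S1 and C7-S1, and the carbon-carbon bonds C2-C10, C8-C3 and C5-C7 each rise to a double bond. As drawn, from left to right, this step is a cheletropic loss of sulfur dioxide from a 2,7-dihydrothiepine 1,1-dioxide to a hexa-1,3,5-triene whose middle double bond is cis along the chain.

Look at the reactant, `O=[S:1]1(=O)[CH2:2][CH:10]=[CH:8][CH:3]=[C:5](Cc2ccccc2)[CH2:7]1`, with the labels in hand. It is a seven-membered ring in which S1 bears two oxygen atoms and is joined to the two methylene carbons C2 and C7. From C2 the ring runs on through C10, C8, C3 and C5 to C7. One double bond stands between C10 and C8, a second between C3 and C5, and the single bond C8-C3 links them. Each of the reacting carbons C2 and C7 carries two hydrogens. C2 has C10 as its carbon neighbour, and C10 bears one hydrogen. C7 has C5 as its carbon neighbour, and C5 bears the benzyl group and no hydrogen. C8 and C3 bear one hydrogen each.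

When C2-S1 and C7-S1 break, S1 departs with both of its oxygen atoms as `O=S=O`. C10-C8 and C3-C5 each drop to a single bond. The ring has opened into the chain `[CH2:2]=[CH:10]/[CH:8]=[CH:3]\[C:5](=[CH2:7])Cc1ccccc1`, and C2 and C7 are now its two methylene ends.

Counted from the reactant at its lowest located minimum: electronic energies, gas phase, geometries from B3LYP-D3(BJ)/def2-SVP throughout. From M06-2X/def2-TZVP to ωB97M-V/def2-TZVP this step's barrier goes from 34.3 kcal/mol to 37.0 kcal/mol: by +2.7 kcal/mol. Eight of ten of the 109 steps of its class computed alike show a move between +2.5 kcal/mol and +3.0 kcal/mol, with a median of +2.7 kcal/mol: this step lies inside that span. What to allow for on a next step of this class computed alike: 0.3 kcal/mol around the barrier at M06-2X/def2-TZVP with the class's median added, as in eight of ten or more of these steps. This step's own barriers, 34.3 kcal/mol at M06-2X/def2-TZVP and 37.0 kcal/mol at ωB97M-V/def2-TZVP, differ by 2.7 kcal/mol; the class's median added gives a sum of 37.0 kcal/mol, 0.0 kcal/mol away: within the allowance. This step is one of the 109 steps counted.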